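The bonds to be made and broken, by atom label, come straight from the reaction as drawn: `COC(=O)[C:5]1=[C:4](C(C)=O)[O:6][C:8](=[O:1])[C:9]1=[O:2]>>COC(=O)[C:5]([C:4](C(C)=O)=[O:6])=[C:9]=[O:2].[C-:8]#[O+:1]`. The step drawn here, read from left to right, is a loss of carbon monoxide from a furan-2,3-dione to an alpha-oxoketene.

Two bonds have to break: O6-C8 and C8-C9. Both sit at C8, and that is the carbon I look at. No two atoms that start unconnected end up bonded to each other, so this drawing has no new link between separate atoms; the rest of the work is changes of bond type.

The starting material is a five-membered ring made of C4, C5, C9, C8 and O6. C4 and C5 share the ring's carbon-carbon double bond. C4 carries an acetyl group and the ring oxygen O6. C5 carries a methyl ester group. C9 is a ketone carbon, with O2 on it, and stands between C5 and C8. C8 is the lactone carbonyl carbon, with O1 on it, bonded to O6 on one side and to C9 on the other.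

Breaking O6-C8 and C8-C9 opens the ring and takes C8 and O1 out as a two-atom fragment, carbon monoxide: `[C-:8]#[O+:1]`. C8-O1, drawn double in the ring, is drawn triple in that fragment, with the formal minus charge on C8 and the formal plus charge on O1.

Everything else stays in one open chain: `COC(=O)[C:5](=[C:9]=[O:2])[C:4](=[O:6])C(C)=O`. O6-C4 rises to a double bond, which gives a ketone at C4, and C4 still bears the acetyl group. C5-C4 drops to a single bond. C9-C5 rises to a double bond, and with O2 still on C9 this is the new ketene unit. C5 still bears the methyl ester group.

B3LYP-D3(BJ)/def2-SVP, gas phase, for energies, geometries and harmonic frequencies alike; in this class one molecule passes through the saddle point, and both barriers count from the reactant at its lowest located minimum. The energy that vibrations keep at absolute zero, the zero-point energy, differs between starting point and saddle point: that difference is added. The barrier goes from 22.5 kcal/mol in electronic energy to 19.9 kcal/mol with zero-point energy: by -2.6 kcal/mol. 313 reactions of the class are counted: their median correction is -2.8 kcal/mol, and four of five run from -3.0 kcal/mol to -2.5 kcal/mol. Taking 2.8 kcal/mol off the electronic barrier of each of these reactions gave the one with zero-point energy to within 0.3 kcal/mol in at least four cases in five: the margin to keep. What the median correction gives here, 19.7 kcal/mol, misses the computed 19.9 kcal/mol by 0.2 kcal/mol: inside the margin.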